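`C/[N:9]=[N+:7](\C)[N-:6]C(=O)C(F)(F)F.CO/[CH:5]=[CH:8]/C`

A methyl group sits on N9, a second methyl group on N7, and a trifluoroacetyl group on N6 of the three-nitrogen chain, with the carbonyl carbon of that group bonded directly to N6; across the alkene, C5 bears a methoxy group through its oxygen, C8 bears a methyl group, and each of the two carbons also carries one hydrogen. The reaction as drawn is `C/[N:9]=[N+:7](\C)[N-:6]C(=O)C(F)(F)F.CO/[CH:5]=[CH:8]/C>>CO[C@H:5]1[N:9](C)[N:7](C)[N:6](C(=O)C(F)(F)F)[C@@H:8]1C`. The step drawn here, read from left to right, is a 1,3-dipolar cycloaddition of an azimine to an alkene.

In the azimine, N9 is double-bonded to N7, and N7 is single-bonded to N6. The formal positive charge stands on N7, the middle atom of the chain, and the formal negative charge stands on N6. The alkene is drawn with its methoxy and methyl groups trans across the C5-C8 double bond. Two new bonds form: N9-C5 joins one end of the nitrogen chain to the methoxy-bearing carbon, and N6-C8 joins the other end to the methyl-bearing carbon. N9-N7 drops to a single bond, and C5-C8 drops to a single bond. The product is a neutral five-membered ring with three adjacent nitrogens and two adjacent carbons, and it carries no formal charges. C5 and C8 are stereocentres in the product as drawn.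

Nothing was optimised in a solvent model: the gas-phase geometries are kept, and the energy in such a model is computed on them as they are; each barrier stands above the separated molecules; the level is B3LYP-D3(BJ)/def2-SVP throughout, and the kind of energy is electronic. The transition state computed for this step is the exo one. Endo and exo go by the alkene's methyl group here, and not by its ether group. This step's barrier is 6.4 kcal/mol in the gas phase and 12.8 kcal/mol in a conductor-like polarizable continuum model of acetonitrile, a shift of +6.4 kcal/mol with the change of medium. Taking the 203 counted steps of the class together, the same change of medium shifts the barrier by +4.1 kcal/mol in the median, and by +1.7 kcal/mol to +6.3 kcal/mol in eight of ten; this step belongs to those counted and lies above that span. Turning to a further step of this class, the class's rule gives that step's barrier in the conductor-like model of acetonitrile as the one in the gas phase plus 4.1 kcal/mol; the margin that goes with the estimate is 2.4 kcal/mol (so far does the span reach from its median); no error of a continuum model is in that margin, only the spread of the shift; at 2.4 kcal/mol the margin is over half of the median's 4.1 kcal/mol: the rule says which way the barrier shifts rather than how far. On the present step 6.4 kcal/mol plus 4.1 kcal/mol comes out at 10.5 kcal/mol; in the conductor-like model of acetonitrile the calculation finds 12.8 kcal/mol, so that 2.3 kcal/mol lies between the two, inside the margin; with nothing added the gap would be 6.4 kcal/mol; a step past the span's end nearer the median may still be inside the margin, which goes by the longer side. With the geometries unchanged, a better level, ωB97M-V/def2-TZVP, gives this step a gas-phase barrier of 15.5 kcal/mol.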